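How high is the barrier for this step, and how long are the two new bonds at its transition state?

Let us take it slowly, and look at the drawing: `c1c(cccc1)Cn1c(=O)sn(c1=O)C[CH:7]=[CH2:9].[N+:3]([O-:6])#[C:1]c1ccc(F)cc1>>O=c1n(Cc2ccccc2)c(n(s1)C[C@@H:7]1[O:6][N:3]=[C:1]([CH2:9]1)c1ccc(cc1)F)=O`.

The alkene carbons of the substrate are C7 and C9. C9 is a terminal methylene carbon. C7 bears one hydrogen and a methylene group. That methylene group is bonded to a ring nitrogen. The ring has five atoms: a sulfur, two nitrogens and two carbonyl carbons, and its other nitrogen carries a benzyl group. In the fluorophenyl nitrile oxide, C1 carries the para-fluorophenyl ring and has a triple bond to N3, and N3 is bonded to O6.

This is a cycloaddition of a nitrile oxide to a terminal alkene.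

Two bonds form: C9-C1 and C7-O6. C9-C7 falls to a single bond. In the product, C1 and N3 are joined by a double bond. The product carries a new five-membered ring with one oxygen and one nitrogen in it.

What would one predict from this alone? The forecaster had the structures, the bonds that change, the method and what was asked, but no number. The forecaster judged the alkene to be essentially unactivated. The forecaster reasoned that the methylene spacer would insulate it from the ring. It expected the fluorine to change the dipole only slightly. The forecaster reasoned that bending the linear nitrile oxide unit would be the main cost of activation. The forecaster thought that the large substrate could attract the nitrile oxide through dispersion and dipolar contacts at the saddle point, and that these contacts should lower the barrier. The forecaster reasoned that C9-C1 should be the shorter contact because C9 would be unhindered and the orbital coefficients on C9 and C1 should be large. It expected C7-O6 to be the longer contact.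

Now for the calculation.

The origin of both geometries and energies is OrbMol v2 (a neural network potential). The potential stands in for ωB97M-V/def2-TZVPD. Energies and geometries both include a correction from a small network trained on similar steps at the potential's target DFT level.

As for the energies, gas-phase electronic energy is meant, measured from the separate molecules. The charges and the Wiberg bond orders come from GFN2-xTB.

The transition state shows lengths of 2.14 Å for C9-C1 and 2.28 Å for C7-O6 in the transition state. The forecast of 2.25 Å for C9-C1 was 0.11 Å too long. For the carbon-oxygen contact, the guess of 2.42 Å for C7-O6 proved 0.14 Å too long. The finished ring has a C9-C1 length of 1.51 Å at the path's end and C7-O6 measuring 1.44 Å in the path's last minimum.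

Back at the saddle point, the two new bonds appear with a C9-C1 bond order of 0.28 at the saddle point and a C7-O6 bond order of 0.19. Alongside them stand a C9-C7 bond order of 1.68, a C1-N3 bond order of 2.06 and an N3-O6 bond order of 1.39.

Which partner gives charge to the other? The substrate has given up electron density at the saddle point, and the fluorophenyl nitrile oxide has taken up electron density at the transition state.

That brings us to your main question. The reactants face a barrier of 8.4 kcal/mol. The blind guess of 10.0 kcal/mol for the barrier lay 1.6 kcal/mol too high. The balance of the whole step is a -52.7 kcal/mol reaction energy, between the separate, relaxed molecules of the two sides. The barrier is that of one initial conformer.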